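Bonds to make and bonds to break, by atom label: the place to start is `CC(C)[C:3](/[CH:1]=[CH:2]\[CH:6]=[CH2:5])=[C:7]=O>>CC(C)[C:3]1=[CH:1][CH:2]=[CH:6][CH2:5][C:7]1=O`. As drawn, from left to right, this step is a six-electron ring closure of a dienylketene to a cyclohexa-2,4-dienone.

The reactant is an open chain of carbons ending at a ketene. C7 is the central carbon of that ketene: it carries the oxygen through a double bond, is doubly bonded to C3 as well, and has no hydrogen. C3 bears the isopropyl group, has no hydrogen either, and links the ketene to the diene. From C3 the chain runs to C1 and C2, joined by a double bond drawn cis, which places C3 and C6 on the same side of it. Then comes the C2-C6 single bond, and the chain ends in the C6-C5 double bond, with C5 a methylene end carrying two hydrogens. C1, C2 and C6 each carry one hydrogen.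

One bond is new: C7-C5 forms, between the ketene carbon and the methylene end. No bond breaks outright, and the other five changes are changes of order along the chain. C7-C3 drops to a single bond, C1-C2 drops to a single bond, and C6-C5 drops to a single bond. C3-C1 rises to a double bond, and C2-C6 rises to a double bond. No hydrogen moves.

The product has a new six-membered ring of carbons, closed by C7-C5. In it C7 is a ketone carbon, C5 is a ring methylene, and C3 keeps the isopropyl group on a ring double bond.

Electronic energies in the gas phase, barriers from the reactant at its lowest located minimum; both levels on geometries from B3LYP-D3(BJ)/def2-SVP. The barrier of this step: 13.8 kcal/mol at M06-2X/def2-TZVP; 13.1 kcal/mol at ωB97M-V/def2-TZVP; the move, -0.7 kcal/mol. The class's own record, 66 steps computed alike: a median move of -0.7 kcal/mol, eight of ten from -1.1 kcal/mol to -0.5 kcal/mol: this step lies inside that span. In eight of ten or more of these steps the class's median, added to the barrier at M06-2X/def2-TZVP, gave the barrier at ωB97M-V/def2-TZVP to within 0.4 kcal/mol: on a next step of the class computed alike allow for that much. On this step itself 13.8 kcal/mol with the median added gives 13.1 kcal/mol, 0.0 kcal/mol from the 13.1 kcal/mol at ωB97M-V/def2-TZVP: within that allowance; with nothing added the two barriers lie 0.7 kcal/mol apart; this step is one of the 66 steps counted.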